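What does it cost to join these two molecules into a new ring, and where on the way does the saddle point lie? The step as drawn is `c1csc([C:1]#[N+:6][O-:7])c1.C[C:4](CC#N)=[CH2:3]>>C[C@:4]1(CC#N)[C:1](c2cccs2)=[N:6][O:7][CH2:3]1`. The step drawn here, read from left to right, is a 1,3-dipolar cycloaddition of a nitrile oxide to an alkene. Partner A is `[O-:7][N+:6]#[C:1]c1cccs1`, which bears C1, N6 and O7, and partner B is `[CH2:3]=[C:4](C)CC#N`, which bears C3 and C4.

The drawings settle the bookkeeping. Two bonds form, C1-C4 and O7-C3, and the product holds a ring of five atoms: C1, N6, O7, C3 and C4. C4-C3 drops to a single bond. C1-N6 is drawn triple on the left and double on the right, while O7-N6 is drawn single on both sides. N6 carries a formal positive charge and O7 a formal negative one, and neither formal charge remains in the product. The neighbours of the reacting atoms differ as well. C1 carries the thiophene ring, C4 carries a methyl group and a methylene that bears the cyano group, and C3 is a bare methylene end. One new bond thus joins two substituted carbons, and the other joins oxygen to the methylene end. Three questions are open. Does the path pass through an intermediate, how far apart do the reacting atoms stand at the saddle point, and what does each partner pay to reach it?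

The path has a single stage. The optimised transition state has lengths of 2.25 Å for C1-C4 and 2.18 Å for O7-C3 at the transition state. The ring closes at the other end of the path with a C1-C4 distance of 1.54 Å at the product end of the path and an O7-C3 distance of 1.43 Å.

How far has each new bond come? For this question, bond orders are Wiberg bond orders in the IAO basis and charges are IAO charges, at B3LYP-D3(BJ)/def2-SVP. The bond order of C1-C4 at the transition state, 0.29, and that of O7-C3, 0.28, are about the same. Among the bonds already present in the partners, the same structure has a bond order of 2.02 for C1-N6 at the transition state, a bond order of 1.58 for C4-C3 and a bond order of 1.39 for O7-N6. Where between the two ends does this structure lie? The saddle point is early, and on average the two forming bonds stand at 30% of their change in bond order at the transition state.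

Which pairing of frontier orbitals is the narrower? The calculation has a gap of 5.8 eV from the HOMO of partner B to the LUMO of partner A at B3LYP-D3(BJ)/def2-SVP and a gap of 6.0 eV from the HOMO of partner A to the LUMO of partner B at B3LYP-D3(BJ)/def2-SVP.

Now the energies, where here the level is ωB97M-V/def2-TZVP//B3LYP-D3(BJ)/def2-SVP in the gas phase, energies are told in free energy (low modes after Grimme, 1 M) and a barrier is measured from the complex of the two partners, save where something else is named. What does bending each molecule into shape cost? The electronic distortion energy of partner B at B3LYP-D3(BJ)/def2-SVP in the gas phase, 9.4 kcal/mol, is smaller than that of partner A, 21.2 kcal/mol. Against that cost stands an electronic interaction energy of -19.2 kcal/mol between the two distorted partners at the transition state at B3LYP-D3(BJ)/def2-SVP in the gas phase.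

How high is the barrier itself? In the calculation, level after level on the same structures (the saddle point and the minima on both sides, from B3LYP-D3(BJ)/def2-SVP), the barrier in free energy (low modes after Grimme, 1 M) above the complex of the two partners in the gas phase reads 21.9 kcal/mol at B3LYP-D3(BJ)/def2-SVP, 27.7 kcal/mol at M06-2X/def2-TZVP, 22.0 kcal/mol at PBE0-D3(BJ)/def2-TZVP, 24.8 kcal/mol at ωB97X-D/6-311+G(d,p) and 24.3 kcal/mol at ωB97M-V/def2-TZVP. Does a continuum around the molecules alter the picture? With acetonitrile, at B3LYP-D3(BJ)/def2-SVP, in electronic energy, the SMD (solvation model based on density) continuum model of acetonitrile in place of the gas phase raises the barrier, counted from the separated molecules, by 1.6 kcal/mol. Where does the step end? The path closes with a reaction energy that comes to -34.9 kcal/mol in free energy (low modes after Grimme, 1 M) between the minima at the two ends of the path at ωB97M-V/def2-TZVP//B3LYP-D3(BJ)/def2-SVP in the gas phase.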